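Groups on and next to the reacting atoms, straight from the drawing. The reactant is `C[C:11]1=[CH:1][CH2:10][CH:4]=[C:8](c2cccc(Cl)c2)[CH2:7]1`, a six-membered carbon ring with a methyl group on C11 and a meta-chlorophenyl group on C8. C7 is a ring methylene bonded to both of those carbons, so each group sits directly next to it. C10 is the other ring methylene, and its neighbours are C1 and C4, each of which carries one hydrogen and no group. Neither C10 nor C7 bears a substituent of its own, just hydrogens. H10 is on C10 and H7 is on C7. The chlorine stands on the outer ring, meta to the link to C8, several bonds away from C7. Note the contrast in the drawing: C7 is flanked by the methyl-bearing carbon and the aryl-bearing carbon, C10 by two plain ring carbons.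

Whole reaction: `C[C:11]1=[CH:1][CH2:10][CH:4]=[C:8](c2cccc(Cl)c2)[CH2:7]1>>C[c:11]1[cH:1][cH:10][cH:4][c:8](-c2cccc(Cl)c2)[cH:7]1.[H][H]`.

The step drawn here, read from left to right, is a loss of dihydrogen from a cyclohexa-1,4-diene to an arene.

Now the account of the step, following the two named hydrogens. H10 comes off C10 and H7 comes off C7, so H10-C10 breaks and C7-H7 breaks. H10-H7 forms as the new bond, and that pair leaves as dihydrogen, `[H][H]`. So two bonds break and one forms, all in the same step. C10 and C7 each keep their remaining hydrogen, which becomes a ring hydrogen of the product.

The ring bonds are the other thing to track. The reactant has two separate double bonds, C1-C11 and C8-C4, and each has one end bonded to C10 and the other end bonded to C7. These two lose double-bond character. The four ring bonds around the two methylene carbons, C10-C1, C10-C4, C11-C7 and C7-C8, are single in the reactant and gain double-bond character. No carbon-carbon link of the ring is cut, and the ring ends up as the arene of `C[c:11]1[cH:1][cH:10][cH:4][c:8](-c2cccc(Cl)c2)[cH:7]1`. The methyl group is still on C11 and the chlorophenyl group still on C8, with C7 still the ring atom between them.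

Energies are electronic, at B3LYP-D3(BJ)/def2-SVP in the gas phase, counted from the minimum at the reactant end of the path; how far a bond has come means the share made of its change in Wiberg bond order between the path's two ends. The barrier comes to 46.5 kcal/mol, the reaction energy to -1.6 kcal/mol. The saddle point in numbers: H10-H7 1.03 Å (bond order 0.43), H10-C10 1.51 Å (bond order 0.45) and C7-H7 1.50 Å (bond order 0.47). The 45 steps of its class, computed alike, have a median of 47% for how far the three forming and breaking bonds have come at the saddle point, and eight of ten lie between 46% and 48%; here it is 48% on the mean: this step lies at the upper edge of that span, within a point of its end. Halved at the median of their reaction energies, -3.4 kcal/mol, these steps show a median of 46% at the saddle points of the more downhill half and of 48% in the other half: in this class the bonds have come less far at the saddle points of the more downhill steps; this step is of the less downhill half. Three classes computed alike, in the order of their median reaction energies, each with that median and with the median of how far the bonds have come at its saddle points: a 1,3-dipolar cycloaddition of an azomethine ylide to an alkene, 258 steps: -43.0 kcal/mol, 27%; a 1,3-dipolar cycloaddition of a diazo compound to an alkene, 657 steps: -23.3 kcal/mol, 34%; this step's class, 45 steps: -3.4 kcal/mol, 47%. On a next step of this step's class allow for one point to either side of the class's median: eight of ten or more of its steps lie within that; less far the more downhill that next step is. At the more reliable ωB97M-V/def2-TZVP the median reaction energy for the 1,3-dipolar cycloaddition of an azomethine ylide to an alkene would be about -52 kcal/mol in place of -43.0 kcal/mol. At ωB97M-V/def2-TZVP the median reaction energy for the 1,3-dipolar cycloaddition of a diazo compound to an alkene would be about -31 kcal/mol in place of -23.3 kcal/mol.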